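`[CH:2]#[N+:8][NH-:4].Fc1cc(F)cc([C:3]#[CH:6])c1`

The ring in which the bonds change has five atoms: C2, N8 and N4 from the small partner, C3 and C6 from the alkyne, in the reaction `[CH:2]#[N+:8][NH-:4].Fc1cc(F)cc([C:3]#[CH:6])c1>>Fc1cc(F)cc(-[c:3]2[nH:4][n:8][cH:2][cH:6]2)c1`. As drawn, from left to right, this step is a 1,3-dipolar cycloaddition of a nitrile imine to an alkyne.

Take the small partner on its own, `[CH:2]#[N+:8][NH-:4]`. It is a chain of three heavy atoms: C2 carries one hydrogen and is joined by a triple bond to N8, N8 bears the formal plus charge, and N4 at the other end bears one hydrogen and the formal minus charge. The other partner, `[CH:6]#[C:3]c1cc(F)cc(F)c1`, is a terminal alkyne: C6 carries its hydrogen, and C3 carries a benzene ring with two fluorines, meta to the alkyne and to each other.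

Two bonds form, C2-C6 and N4-C3, and they close the ring. Nothing leaves. The product as drawn is a five-membered ring with two neighbouring nitrogens, and every atom of both partners stays in it. N4 keeps its hydrogen, N8 carries none, and C2 and C6 keep theirs. The fluorinated ring stays on C3, which is now bonded to N4.

Three things stay open in the drawing: where the transition state lies, how high it stands, and what the reaction energy is. For the numbers, unless the sentence names something else, read every energy as electronic energy at B3LYP-D3(BJ)/def2-SVP in the gas phase and every barrier as measured from the complex of the two partners; by bond order is meant the Wiberg bond order in the IAO basis.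

How far apart do C2 and C6, and N4 and C3, stand near the start of the stretch in which the bonds change? In the calculation, once 2% of the stretch of the path in which the bonds change lies behind, the electronic energy at B3LYP-D3(BJ)/def2-SVP in the gas phase has come to 7.5 kcal/mol above the complex of the two partners; C2-C6 measures 2.58 Å (bond order 0.09), N4-C3 measures 2.66 Å (0.06).

Where does the transition state lie? The transition state comes at 19% of the stretch of the path in which the bonds change.

How high is the climb to it? The computed answer is a barrier of 10.2 kcal/mol in electronic energy above the complex of the two partners at B3LYP-D3(BJ)/def2-SVP in the gas phase. Beside it stands a barrier of 11.6 kcal/mol in electronic energy above the complex of the two partners at ωB97M-V/def2-TZVP//B3LYP-D3(BJ)/def2-SVP in the gas phase.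

Is this transition state early or late? Early or late is judged here by the bond orders: on average the two forming bonds have come 15% of their way at the transition state (early under 40%, late over 60%), which makes it early; the place on the way, in per cent of the stretch, is a second measure. Along the path the bonds change in one stage.

Now look again at the pairs C2-C6 and N4-C3: once 75% of the stretch of the path in which the bonds change lies behind, the electronic energy at B3LYP-D3(BJ)/def2-SVP in the gas phase has come to 52.8 kcal/mol below the complex of the two partners; C2-C6 measures 1.52 Å (bond order 1.12), N4-C3 measures 1.88 Å (0.84). The point at 75% of that stretch is not the path's end: its energy stands 52.7 kcal/mol above the minimum at the product end of the path. Over the whole step the calculation finds a -105.5 kcal/mol reaction energy in electronic energy between the minima at the two ends of the path at B3LYP-D3(BJ)/def2-SVP in the gas phase.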